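Student: If the group on the migrating oxygen is changed from hydrogen to methyl, what happens to the barrier of this shift?

Tutor: Begin with the drawn structures. The hydrogen member starts from `O[C:7](O)=[CH:8][C:2](=[O:9])[OH:3]` and the methyl member from `C[O:3][C:2](=[O:9])[CH:8]=[C:7](O)O`. In both, C2 carries the oxygen O9 and the oxygen O3, C8 is the carbon in the middle, and C7 bears two hydroxyl groups. In the step, the bond C2-O3 breaks and the bond C7-O3 forms. The product of the hydrogen member is `[O:9]=[C:2]=[CH:8][C:7](O)(O)[OH:3]`, that of the methyl member `C[O:3][C:7](O)(O)[CH:8]=[C:2]=[O:9]`. The group that varies sits directly on O3, the very atom that gives up one bond and takes on another. At the transition state O3, C2, C8 and C7 make up a four-membered ring, and the C2-O9 bond lies outside it.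

What would one expect from the structures alone? The forecaster pictured O3 bridging C2 and C7 at the top of the path. It reasoned that an oxygen giving electron density to two carbons at once would take on some positive character. A methyl group on that oxygen should spread such a charge, and it should make O3 a stronger nucleophile toward C7. The forecaster thought that a hydrogen there would give no such support. It reasoned also that the free hydroxyl of the hydrogen member could find an internal contact to a neighbouring oxygen, which would stabilise that reactant. The forecaster assumed that the methyl group would meet no obstacle on the outside of the ring. It concluded that the methyl member would have the lower barrier, and that the gap would stay moderate since the oxygen should never become a full cation.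

A word on conventions: unless something else is named, an energy here is an electronic energy at ωB97M-V/def2-TZVP on geometries from B3LYP-D3(BJ)/def2-SVP in the gas phase, and a barrier is counted from the minimum at the reactant end of the path. On the ordering of the two members, the blind forecast that the methyl member would have the lower barrier holds: the barrier in electronic energy above the minimum at the reactant end of the path at ωB97M-V/def2-TZVP//B3LYP-D3(BJ)/def2-SVP in the gas phase for the methyl member, 42.6 kcal/mol, is lower than that for the hydrogen member, 46.4 kcal/mol. From one member to the other, the barrier in electronic energy above the minimum at the reactant end of the path at ωB97M-V/def2-TZVP//B3LYP-D3(BJ)/def2-SVP in the gas phase of the methyl member lies 3.8 kcal/mol below that of the hydrogen member. The blind forecast of 2.5 kcal/mol for the gap by which the methyl member would lie below the other, both barriers taken in electronic energy above the minimum at the reactant end of the path at ωB97M-V/def2-TZVP//B3LYP-D3(BJ)/def2-SVP in the gas phase, came out 1.3 kcal/mol too small, which counts as a hit.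

Now look at each transition state, starting with where the step ends. According to the calculation, the reaction energy in electronic energy between the minima at the two ends of the path at ωB97M-V/def2-TZVP//B3LYP-D3(BJ)/def2-SVP in the gas phase for the hydrogen member, 19.0 kcal/mol, and that for the methyl member, 19.9 kcal/mol, are about the same. As for the place of the saddle point on the path, the transition state is central in both members. For what comes next, charges are IAO charges and bond orders are Wiberg bond orders in the IAO basis, at B3LYP-D3(BJ)/def2-SVP. In the computed structures, the two members are about the same in the mean share of their change in bond order that the two forming and breaking bonds have made, the charge on C7, the charge on C2 and the synchronicity, all at the transition state. That leaves the atom bearing the varied group: the charge on O3 at the transition state of the hydrogen member, -0.53 e, is more negative than that at the transition state of the methyl member, -0.38 e. Finally, the geometry's own level: the hydrogen member has a 47.2 kcal/mol barrier in electronic energy above the minimum at the reactant end of the path at B3LYP-D3(BJ)/def2-SVP in the gas phase for the hydrogen member, and the methyl member has a 42.4 kcal/mol barrier in electronic energy above the minimum at the reactant end of the path at B3LYP-D3(BJ)/def2-SVP in the gas phase for the methyl member.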